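`COC(=O)[C:3]1=[CH:2][C:8](=O)[C:4](=[O:6])[N:1]1C`

Notes on the pair. Both rings are five-membered, built from N1, C3, C2, C8 and C4, with a methyl group on N1 and carbonyl groups on C4 and C8. The methoxycarbonyl member is `COC(=O)[C:3]1=[CH:2][C:8](=O)[C:4](=[O:6])[N:1]1C` and the trifluoromethyl member is `C[N:1]1[C:4](=[O:6])[C:8](=O)[CH:2]=[C:3]1C(F)(F)F`. The one change is the group on C3. In the step, N1-C4 and C4-C8 break, and C4 leaves with O6 as carbon monoxide. N1-C3 rises to a double bond, C2-C3 drops to a single bond, and C8-C2 rises to a double bond in the ketene, while C4-O6 rises to a triple bond in carbon monoxide. The varied group sits right on an atom whose bonds change.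

The forecaster pictured the N1 lone pair pushing toward C3 and the C2-C3 electrons moving on toward C8. That flow should put partial iminium character on the N1-C3 unit. The ester group should tolerate that charge and conjugate with the forming imine and ketene. The forecaster reasoned that the trifluoromethyl group would offer no pi overlap. It argued that withdrawal through the bond framework would destabilise the iminium-like character at C3 and N1. The forecaster concluded that the methoxycarbonyl member would have the lower barrier, and it guessed a size for the gap as well.

Unless something else is named, an energy here is an electronic energy at ωB97M-V/def2-TZVP on geometries from B3LYP-D3(BJ)/def2-SVP in the gas phase, and a barrier is counted from the reactant at its lowest located minimum. As to which member comes out where, the blind forecast that the methoxycarbonyl member would have the lower barrier does not hold: the barrier in electronic energy above the reactant at its lowest located minimum at ωB97M-V/def2-TZVP//B3LYP-D3(BJ)/def2-SVP in the gas phase for the methoxycarbonyl member, 43.6 kcal/mol, is higher than that for the trifluoromethyl member, 42.3 kcal/mol. The blind forecast of 1.5 kcal/mol for the gap by which the methoxycarbonyl member would lie below the other, both barriers taken in electronic energy above the reactant at its lowest located minimum at ωB97M-V/def2-TZVP//B3LYP-D3(BJ)/def2-SVP in the gas phase, came out 2.8 kcal/mol too large. In the calculation, the barrier in electronic energy above the reactant at its lowest located minimum at ωB97M-V/def2-TZVP//B3LYP-D3(BJ)/def2-SVP in the gas phase of the trifluoromethyl member lies 1.3 kcal/mol below that of the methoxycarbonyl member.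

Now the two transition states. The bond orders are of Wiberg's kind, in the IAO basis and the charges are IAO charges, at B3LYP-D3(BJ)/def2-SVP. N1 is bonded directly to C3. The breaking bond to ask about next is N1-C4, and beyond it C4-C8. The saddle points show 2.07 Å for N1-C4 and 2.27 Å for C4-C8 at the transition state of the methoxycarbonyl member and 2.08 Å for N1-C4 and 2.24 Å for C4-C8 at the transition state of the trifluoromethyl member. The two members are about the same in the N1-C4 distance, the charge on N1, the charge on C4 and the charge on C8, all at the transition state. The transition state is late in both members.

The step ends at the separated ketene and carbon monoxide. The reaction energy in electronic energy between the separate, relaxed molecules of the two sides at ωB97M-V/def2-TZVP//B3LYP-D3(BJ)/def2-SVP in the gas phase for the trifluoromethyl member, 28.5 kcal/mol, is lower than that for the methoxycarbonyl member, 29.7 kcal/mol. Finally, as computed, the barrier in electronic energy above the reactant at its lowest located minimum at B3LYP-D3(BJ)/def2-SVP in the gas phase for the methoxycarbonyl member, 44.6 kcal/mol, is higher than that for the trifluoromethyl member, 43.2 kcal/mol.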